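`[CH:8]#[N+:5][CH2-:2].C[CH:3]=[O:4]>>C[C@H:3]1[CH:8]=[N:5][CH2:2][O:4]1`

`[CH:8]#[N+:5][CH2-:2].[CH2:3]=[O:4]>>[CH:8]1=[N:5][CH2:2][O:4][CH2:3]1`

The two reactions shown share their class: either one, taken from left to right as drawn, is a 1,3-dipolar cycloaddition of a nitrile ylide to a carbonyl group.

One change separates the two structures: C3 carries a methyl group in the methyl member and a hydrogen in the hydrogen member. On the left-hand side of each reaction stand two separate molecules: the nitrile ylide, with C8 triply bonded to the positively charged N5 and a negative charge on C2, and a carbonyl compound with a C3-O4 double bond. The right-hand side is one neutral molecule with a five-membered ring. Its new bonds are C8-C3 and C2-O4, which close the ring through C3, C8, N5, C2 and O4. C3-O4 drops to a single bond, the triple bond at C8 is now a carbon-nitrogen double bond, and the formal charges on N5 and C2 are gone. No bond is lost outright. The methyl group stands directly on C3, an atom whose bonds change, on both sides of the reaction, and the hydrogen of the hydrogen member holds that same place.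

A difference of 1.0 kcal/mol or less is too close to call; above that, the lower reaction energy is the more negative or less positive one; what is compared throughout is the electronic reaction energy at B3LYP-D3(BJ)/def2-SVP; structures are not part of the comparison: reactants and products are the gas-phase ones in both media; both reaction energies are defined alike: the difference between the separate, relaxed molecules of the two sides, with the left-hand side subtracted.

In the gas phase, -54.5 kcal/mol is computed as the reaction energy of the methyl member, -59.4 kcal/mol as that of the hydrogen member: the hydrogen member is lower in reaction energy by 4.9 kcal/mol.

The reaction energies in a conductor-like polarizable continuum model of acetonitrile are -52.1 kcal/mol (the methyl member) and -57.8 kcal/mol (the hydrogen member), so that the hydrogen member lies 5.7 kcal/mol lower.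

Subtracting the methyl member's reaction energy from the hydrogen member's gives the energy of a formal exchange: the hydrogen member's reaction forwards, the methyl member's backwards.

The shifts from the gas phase to the conductor-like model of acetonitrile are +2.4 kcal/mol (the methyl member) and +1.6 kcal/mol (the hydrogen member); that takes the difference from -4.9 kcal/mol to -5.7 kcal/mol: a change of 0.8 kcal/mol.

For 35 pairs from 33 reactions of the class, the median sizes are 2.2 kcal/mol for the shift of a reaction energy and 0.3 kcal/mol for the change of a difference; in eight pairs out of ten the change stays at 0.6 kcal/mol or less; ranking is possible in the gas phase for 25 pairs: in the conductor-like model of acetonitrile the ranking comes out the same in 23, opposite in none, too close to call in 2; this pair was itself counted.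

Looking ahead to the next pair of this class, no correction is applied: the difference in the gas phase is taken over in the conductor-like model of acetonitrile, and eight times out of ten that misses by 0.6 kcal/mol or less; the ranking is kept in 23 of 25 ranked pairs; one reaction energy alone shifts by 2.2 kcal/mol in the median, at least double the 0.3 kcal/mol of a difference; the counts compare one setting with the other and give no verdict on the continuum model.

Carried over unchanged, this pair's difference would be off by 0.8 kcal/mol, outside the 0.6 kcal/mol allowed; and the hydrogen member keeps the lower reaction energy from the gas phase to the conductor-like model of acetonitrile.

How often such an estimate holds was counted on some computed cases of the class; for further cases it may hold less often.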